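Read from the left of `COc1ccccc1[C:5](C)(C)[C:1](=[O:8])[N-:4][Br:6]>>COc1ccccc1[C:5](C)(C)[N:4]=[C:1]=[O:8].[Br-:6]`, the reacting atoms form a short chain. C5 is a quaternary carbon that bears two methyl groups and a benzene ring, and that ring has a methoxy group ortho to the point of attachment. C5 is joined to the carbonyl carbon C1, which carries O8, and C1 is joined to N4, which holds the negative formal charge and the bromine atom Br6.

As drawn, from left to right, this step is a Hofmann rearrangement of an N-haloamide anion to an isocyanate and a halide ion.

The drawn structures fix the bookkeeping of the bonds: C5-N4 forms, C5-C1 breaks, N4-Br6 breaks, and C1-N4 rises to a double bond. They leave the energy of the path open. How high is the saddle point that links these two ends? And when a single saddle point is quoted, how does its barrier depend on the kind of energy and on the starting point of the count?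

Energies are given in electronic energy at ωB97M-V/def2-TZVP//B3LYP-D3(BJ)/ma-def2-SVP (with p functions on hydrogen) in a conductor-like polarizable continuum model of water and a barrier is counted from the reactant at its lowest located minimum, unless something else is named; the geometries were optimised in that medium too. For the step at hand, the calculation gives a 19.9 kcal/mol barrier at ωB97M-V/def2-TZVP//B3LYP-D3(BJ)/ma-def2-SVP (with p functions on hydrogen) in a conductor-like polarizable continuum model of water, in electronic energy, above the reactant at its lowest located minimum.

The discussion can now move through the kinds of energy in turn. Once zero-point energy enters, the step has an 18.4 kcal/mol barrier at ωB97M-V/def2-TZVP//B3LYP-D3(BJ)/ma-def2-SVP (with p functions on hydrogen) in a conductor-like polarizable continuum model of water, in electronic energy with zero-point energy, above the reactant at its lowest located minimum. The next entry is an 18.7 kcal/mol barrier at ωB97M-V/def2-TZVP//B3LYP-D3(BJ)/ma-def2-SVP (with p functions on hydrogen) in a conductor-like polarizable continuum model of water, in enthalpy, above the reactant at its lowest located minimum. With all vibrations taken as harmonic, the step stands at a 17.6 kcal/mol barrier at ωB97M-V/def2-TZVP//B3LYP-D3(BJ)/ma-def2-SVP (with p functions on hydrogen) in a conductor-like polarizable continuum model of water, in free energy (harmonic, 1 atm), above the reactant at its lowest located minimum.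

The treatment of low modes after Grimme places each vibration's entropy between that of a harmonic oscillator and that of a free rotor, the softer the vibration, the closer to the rotor, while zero-point energy and enthalpy stay harmonic. Under this treatment the step has a 17.8 kcal/mol barrier at ωB97M-V/def2-TZVP//B3LYP-D3(BJ)/ma-def2-SVP (with p functions on hydrogen) in a conductor-like polarizable continuum model of water, in free energy (low modes after Grimme, 1 atm), above the reactant at its lowest located minimum.

The standard state is the remaining variable. For the harmonic treatment, the calculation has a 17.6 kcal/mol barrier at ωB97M-V/def2-TZVP//B3LYP-D3(BJ)/ma-def2-SVP (with p functions on hydrogen) in a conductor-like polarizable continuum model of water, in free energy (harmonic, 1 M), above the reactant at its lowest located minimum. For the Grimme treatment, it has a 17.8 kcal/mol barrier at ωB97M-V/def2-TZVP//B3LYP-D3(BJ)/ma-def2-SVP (with p functions on hydrogen) in a conductor-like polarizable continuum model of water, in free energy (low modes after Grimme, 1 M), above the reactant at its lowest located minimum.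

From where is the barrier counted? The minimum at the reactant end of the path is a starting point of its own, and from there the step has a 20.0 kcal/mol barrier at ωB97M-V/def2-TZVP//B3LYP-D3(BJ)/ma-def2-SVP (with p functions on hydrogen) in a conductor-like polarizable continuum model of water, in electronic energy, above the minimum at the reactant end of the path.

Beyond the saddle point, the path leads to the isocyanate and the halide ion. The step has a -46.3 kcal/mol reaction energy at B3LYP-D3(BJ)/ma-def2-SVP (with p functions on hydrogen) in a conductor-like polarizable continuum model of water, in electronic energy, between the minima at the two ends of the path. The calculation also has a -43.2 kcal/mol reaction energy at ωB97M-V/def2-TZVP//B3LYP-D3(BJ)/ma-def2-SVP (with p functions on hydrogen) in a conductor-like polarizable continuum model of water, in electronic energy, between the minima at the two ends of the path.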